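How far along its path has this step come when it reaches the saddle point, and where does that place it among steps of its own class?

Let us begin at the reactant end of the path, where every bond is as drawn on the left and nothing has started to change: `[CH:5]#[N+:4][NH-:3].CC(=O)[C:2](C)=[CH2:9]>>CC(=O)[C@@:2]1(C)[CH:5]=[N:4][NH:3][CH2:9]1`. The step drawn here, read from left to right, is a 1,3-dipolar cycloaddition of a nitrile imine to an alkene.

Read the nitrile imine atom by atom. It is a chain of three heavy atoms: C5, N4 and N3. C5 carries one hydrogen and is joined to N4 by a triple bond. N4 bears a formal positive charge and has two neighbours, C5 and N3. N3 bears a formal negative charge and carries one hydrogen. Each end of this chain therefore has a hydrogen as its sole substituent.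

Now the alkene. Its double bond joins C2 to C9. C9 is a methylene end, with two hydrogens and no other group. C2 is the substituted end: it carries a methyl group and an acetyl group, so the carbonyl carbon is bonded directly to a reacting atom. The alkene and the carbonyl group are joined through that one bond, and nothing within the acetyl group is drawn differently on the right.

Next, match the ends. The carbon end of the chain meets the substituted alkene carbon, so C5-C2 forms. The nitrogen end meets the methylene end, so N3-C9 forms. Two bonds form, and none is drawn as breaking. C2-C9 drops to a single bond. C5-N4, a triple bond on the left, is a double bond on the right, and no formal charge remains on N4 or N3.

The product holds a five-membered ring, running C2, C5, N4, N3, C9 and back to C2. C5 keeps its hydrogen, N3 keeps its hydrogen, and C9 is now a ring methylene. C2 has four carbon neighbours: the methyl carbon, the acetyl carbon, C5 and C9. It is drawn with one defined configuration.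

At the saddle point, the reacting atoms form a ring of five atoms, and the acetyl carbonyl group is s-trans to the reacting C2-C9 double bond. The two bonds to watch along the path are C5-C2 and N3-C9.

Counted from the complex of the two partners, the energies are electronic, at B3LYP-D3(BJ)/def2-SVP in the gas phase; how far a bond has come is measured by the share made of its change in Wiberg bond order from end to end of the path. The step has a barrier of 8.5 kcal/mol and a reaction energy of -53.0 kcal/mol. The saddle point has C5-C2 at 2.36 Å (bond order 0.22) and N3-C9 at 2.30 Å (bond order 0.28). At the saddle point the two forming bonds have come 25% of their way on the mean; its class, 273 steps computed alike, has a median of 23%, with eight of ten from 19% to 26%: this step lies at the upper edge of that span. These steps split at their median reaction energy, -56.0 kcal/mol: the more downhill half has its saddle points at a median of 22%, the other half at 25%: in this class the bonds have come less far at the saddle points of the more downhill steps; this step is of the less downhill half. Its class beside two others computed alike, in the order of their median reaction energies; each gives that median and the median of how far the bonds have come at the saddle points: this step's own class, 273 steps: -56.0 kcal/mol, 23%; 657 steps of the kind a 1,3-dipolar cycloaddition of a diazo compound to an alkene: -23.3 kcal/mol, 34%; 34 steps of the kind a Nazarov cyclisation: -2.8 kcal/mol, 45%. At the more reliable ωB97M-V/def2-TZVP the median reaction energy for the 1,3-dipolar cycloaddition of a diazo compound to an alkene would be about -31 kcal/mol in place of -23.3 kcal/mol.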